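In `C[SiH:7](C)[O:3]/[CH:9]=[CH:5]\[C:4](=[O:6])c1ccc(C#N)cc1` a dimethylsilyl group sits on O3, and Si7 carries two methyl groups and one hydrogen. O3 is attached to C9, C9 is doubly bonded to C5, and C5 is joined to C4. C4 holds the carbonyl oxygen O6 and a phenyl ring with a cyano group para to C4. The step is drawn as `C[SiH:7](C)[O:3]/[CH:9]=[CH:5]\[C:4](c1ccc(C#N)cc1)=[O:6]>>C[SiH:7](C)[O:6]/[C:4](c1ccc(C#N)cc1)=[CH:5]\[CH:9]=[O:3]`. The step drawn here, read from left to right, is a 1,5-shift of a silyl group between the two oxygens of a silyl enol ether of a 1,3-dicarbonyl compound. In the drawn product O6-Si7 is a new bond and O3-Si7 is lost. C4-C5 rises to a double bond and C9-O3 rises to a double bond, while O6-C4 drops to a single bond and C5-C9 drops to a single bond. The silyl group now stands on the enol oxygen at C4, and C9 has become an aldehyde carbon. How high is the saddle point between these two structures? From which minimum is its height counted, and what number does each level of theory return on the same geometries? Where do the two ends of the path lie relative to each other?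

Barriers are counted from the reactant at its lowest located minimum; unless something else is named they are given in electronic energy, in the gas phase, at ωB97M-V/def2-TZVP//B3LYP-D3(BJ)/def2-SVP. On that count the calculation finds a barrier in electronic energy above the reactant at its lowest located minimum at ωB97M-V/def2-TZVP//B3LYP-D3(BJ)/def2-SVP in the gas phase that comes to 8.1 kcal/mol. The minimum at the reactant end of the path is a starting point of its own, and counting from there yields a barrier in electronic energy above the minimum at the reactant end of the path at ωB97M-V/def2-TZVP//B3LYP-D3(BJ)/def2-SVP in the gas phase that comes to 8.1 kcal/mol. Next comes the level of theory, with the structures left untouched. With the saddle point and the minima on both sides kept as optimised at B3LYP-D3(BJ)/def2-SVP, the barrier in electronic energy above the reactant at its lowest located minimum in the gas phase comes to 7.9 kcal/mol at B3LYP-D3(BJ)/def2-SVP, 8.0 kcal/mol at B3LYP/6-31G(d), 8.0 kcal/mol at M06-2X/6-31G(d) and 8.1 kcal/mol at ωB97M-V/def2-TZVP. Each single-point level also has its shift against the level of the geometry. Set against B3LYP-D3(BJ)/def2-SVP, B3LYP/6-31G(d)//B3LYP-D3(BJ)/def2-SVP moves the barrier, counted from the reactant at its lowest located minimum, by 0.1 kcal/mol, which counts as about the same, both in electronic energy in the gas phase. For the third level, set against B3LYP-D3(BJ)/def2-SVP, M06-2X/6-31G(d)//B3LYP-D3(BJ)/def2-SVP moves the barrier, counted from the reactant at its lowest located minimum, by 0.1 kcal/mol, which counts as about the same, both in electronic energy in the gas phase. The path then ends at the silyl group's new oxygen. The optimisation level returns a reaction energy in electronic energy between the minima at the two ends of the path at B3LYP-D3(BJ)/def2-SVP in the gas phase that comes to 0.3 kcal/mol. The step has a reaction energy in electronic energy between the minima at the two ends of the path at ωB97M-V/def2-TZVP//B3LYP-D3(BJ)/def2-SVP in the gas phase that comes to 0.9 kcal/mol.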